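`C[CH2:1][OH:3].COC[C:6](COC)=[O:5]>>C[CH:1]=[O:3].COC[CH:6](COC)[OH:5]`

`C[CH2:1][OH:3].COC[C:6](C(F)F)=[O:5]>>C[CH:1]=[O:3].COC[C@@H:6](C(F)F)[OH:5]`

The pair shown is made of two reactions of a single class: from left to right as drawn, an uncatalysed transfer of two hydrogens from an alcohol to a carbonyl group each time.

The two structures differ at a single position: a methoxymethyl group on C6 in the methoxymethyl member is a difluoromethyl group in the difluoromethyl member. On the left-hand side of each reaction stand ethanol, with H1 on C1 and H3 on O3, and a ketone whose carbonyl group joins C6 and O5. On the right-hand side stand acetaldehyde, with its carbonyl group between C1 and O3, and a secondary alcohol, with the former H1 on C6 and the former H3 on O5. The right-hand side has two bonds that the left-hand side lacks, H1-C6 and H3-O5; two bonds of the left-hand side are gone, H1-C1 and O3-H3. C1-O3 rises to a double bond, and C6-O5 drops to a single bond. The changed group is bonded directly to C6, an atom whose bonds change: on the left-hand side C6 is the carbonyl carbon, and on the right-hand side it is the carbon bearing the former H1 and O5. C1 and O3 belong to the other molecule on both sides. On the right-hand side of the difluoromethyl member, C6 carries four different groups and is drawn with one configuration.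

Right-hand side less left-hand side, taken between the separate, relaxed molecules of the two sides: that is either member's reaction energy; neither the kind of energy nor the level changes: each number is an electronic reaction energy at B3LYP-D3(BJ)/def2-SVP; two reaction energies within 1.0 kcal/mol of each other are too close to call; otherwise the more negative one is named as the lower; structures are not part of the comparison: reactants and products are the gas-phase ones in both media.

The reaction energies in the gas phase are -3.4 kcal/mol (the methoxymethyl member) and -7.4 kcal/mol (the difluoromethyl member); the difference comes to 4.0 kcal/mol, and the lower value belongs to the difluoromethyl member.

For the reaction energy in a conductor-like polarizable continuum model of acetonitrile the calculation returns -1.8 kcal/mol for the methoxymethyl member and -7.0 kcal/mol for the difluoromethyl member; the difference comes to 5.2 kcal/mol, and the lower value belongs to the difluoromethyl member.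

Run the difluoromethyl member's reaction forwards and the methoxymethyl member's backwards, on paper: the energy of that exchange is the difluoromethyl member's reaction energy less the methoxymethyl member's.

From the gas phase to the conductor-like model of acetonitrile, +1.6 kcal/mol is the shift of the methoxymethyl member's reaction energy and +0.4 kcal/mol that of the difluoromethyl member's: the difference goes from -4.0 kcal/mol to -5.2 kcal/mol, a change of 1.2 kcal/mol.

In this class, where 242 pairs of 215 reactions are counted, a pair's difference changes by a median of 0.5 kcal/mol, against 0.8 kcal/mol for a reaction energy alone, both as sizes; in eight pairs out of ten the change is 1.1 kcal/mol or less; a lower member is named in the gas phase in 153 pairs; in the conductor-like model of acetonitrile that member stays lower in 143, gives way in none, and the call is too close in 10; that count includes this pair.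

In the case of one more pair from this class, no correction is applied: the difference in the gas phase is taken over in the conductor-like model of acetonitrile, and eight times out of ten that misses by 1.1 kcal/mol or less; in 143 of the 153 ranked pairs the lower member stays the same; single reaction energies are shifted more, but less than twice as much: 0.8 kcal/mol against 0.5 kcal/mol in the median; the counts compare one setting with the other and give no verdict on the continuum model.

This pair: a change of 1.2 kcal/mol in the difference, outside the 1.1 kcal/mol that covers eight pairs in ten; the difluoromethyl member stays the lower member, in the gas phase and in the conductor-like model of acetonitrile.

How often such an estimate holds was counted on some computed cases of the class; for further cases it may hold less often.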